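Which groups sit on or next to the reacting atoms in `CC(C)[N:1]=[N+:4]=[N-:9].C[C:8]1=[CH:6]C1>>CC(C)[N:1]1[N:4]=[N:9][C@@H:6]2C[C@:8]12C`?

As drawn, from left to right, this step is a 1,3-dipolar cycloaddition of an azide to an alkene.

The azide is a chain of three nitrogens, N1, N4 and N9, with an isopropyl group on N1. N4 carries a formal plus charge and N9 a formal minus charge. The alkene is a cyclopropene, a three-membered carbon ring with its double bond between C8 and C6. C8 bears a methyl group, C6 bears one hydrogen, and a methylene carbon links the two.

Which bonds are new on the product side, and which are gone? N1-C8 forms, and N9-C6 forms. N1-N4 drops to a single bond, and C8-C6 drops to a single bond.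

What is the product? It is one bicyclic molecule with no formal charges. N1, N4, N9, C6 and C8 make up a five-membered ring, which shares C8-C6 with the three-membered ring. N1 is bonded to N4, C8 and the isopropyl group. C8 is bonded to N1, C6, the methylene carbon and the methyl group. C6 is bonded to N9, C8, the methylene carbon and its hydrogen.

One set of geometries, optimised at B3LYP-D3(BJ)/def2-SVP, serves both levels; electronic energies in the gas phase are used throughout; by reaction energy is meant the difference between the separate, relaxed molecules of the two sides.

The reaction energy of this step is -51.4 kcal/mol at B3LYP-D3(BJ)/def2-SVP, -44.2 kcal/mol at B3LYP-D3(BJ)/def2-TZVP: the reaction energy shifts by +7.2 kcal/mol.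

For this class (636 counted steps), the median shift is +6.8 kcal/mol, with eight of ten between +6.1 kcal/mol and +8.1 kcal/mol; this step, one of those counted, lies inside that span.

For a further step of this class, add 6.8 kcal/mol to the value at B3LYP-D3(BJ)/def2-SVP, and the result estimates that step's reaction energy at B3LYP-D3(BJ)/def2-TZVP, with a margin of 1.3 kcal/mol (how far that span reaches from its median); the margin tells how well the one level can stand in for the other in this class, not how accurate either is.

This step by the rule: -51.4 kcal/mol plus 6.8 kcal/mol comes to -44.6 kcal/mol; the calculation at B3LYP-D3(BJ)/def2-TZVP has -44.2 kcal/mol, a gap of 0.4 kcal/mol, inside the margin. B3LYP-D3(BJ)/def2-TZVP puts this step's reaction energy too high: on the same geometries ωB97M-V/def2-TZVP gives -54.1 kcal/mol.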